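`C=C/[CH:4]=[N+:6](/C)[CH2-:1].CO[C:2]#[C:9]C`

The ring in which the bonds change has five atoms, C1, N6, C4, C9 and C2, and the whole reaction is drawn as `C=C/[CH:4]=[N+:6](/C)[CH2-:1].CO[C:2]#[C:9]C>>C=C[C@@H:4]1[N:6](C)[CH2:1][C:2](OC)=[C:9]1C`. One molecule holds these atoms in a chain, C4, N6 and C1, with a formal positive charge on N6 and a formal negative charge on C1, and it is neutral overall. C4 is a carbon with one hydrogen and a vinyl group, and it is joined to N6 by a double bond, across which the vinyl group stands trans to the methyl group on N6. C1 is a methylene end with two hydrogens. The other molecule is an alkyne with a triple bond between C2 and C9; C2 bears a methoxy group through its oxygen, and C9 bears a methyl group. Two bonds form and none breaks: C4-C9 closes one side of the ring and C1-C2 closes the other, while C4-N6 drops to a single bond and C9-C2 drops to a double bond. In the new ring of the product, which carries no formal charges, N6 is a tertiary amine nitrogen, C4 is a stereocentre, and C2 is an enol ether carbon.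
We have computed 33 reactions of this reaction's class ourselves and counted them into a card (a summary in numbers, counted over reactions of one class); as drawn, each of them is a 1,3-dipolar cycloaddition of an azomethine ylide to an alkyne; without exception they pair an azomethine ylide with ethyne or a disubstituted alkyne; for each the path counted is the one that takes the dipole in the form with the group on its substituted carbon end trans to its N-methyl group. At ωB97M-V/def2-TZVP//B3LYP-D3(BJ)/def2-SVP in the gas phase, all energies are electronic; a barrier counts from the separated molecules. The barriers on the card centre on a median of 1.2 kcal/mol and, for eight of ten, stay between -4.0 kcal/mol and 3.3 kcal/mol; a minus sign means a saddle point that lies below the separated molecules. For a member left out, the estimate by the others' median lies 2.0 kcal/mol from its calculated barrier on the mean; it comes within two kcal/mol for 58% of the members. The estimate for this reaction is 1.1 kcal/mol: the median of the members beside it. For this reaction the calculation gives a barrier of 1.3 kcal/mol. That lies inside the span of the card's middle eight tenths. The estimate came out 0.2 kcal/mol too low, a miss smaller than the card's mean error of 2.0 kcal/mol. For the two forming bonds the card keeps two counts: one of the shorter and one of the longer in each reaction; at the saddle point, eight of ten of the card's reactions show the shorter forming bond (C1-C2 here) at 2.28 Å to 2.46 Å; estimate 2.37 Å, calculation 2.30 Å; eight of ten of the card's reactions show the longer forming bond (C4-C9 here) at 2.49 Å to 2.73 Å; estimate 2.56 Å, calculation 2.90 Å.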